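In `C[Si](C)(C)/[C:1]([CH:4]=[CH2:2])=[CH:6]/[C:8](C)=[C:7]=O>>C[Si](C)(C)[C:1]1=[CH:4][CH2:2][C:7](=O)[C:8](C)=[CH:6]1`, the ketene carbon C7 is bonded to C8, which bears a methyl group, and the trimethylsilyl group stands on C1, which also bears the vinyl unit that ends in C2. As drawn, from left to right, this step is a six-electron ring closure of a dienylketene to a cyclohexa-2,4-dienone.

The reactant is an open carbon chain running C2, C4, C1, C6, C8, C7, with the oxygen on C7 at its end. Its double bonds between carbons are C4-C2, C6-C1 and C7-C8, and the single bonds C1-C4 and C8-C6 link them. C2 is an unsubstituted methylene end, while C4 and C6 each bear one hydrogen. The one bond that forms is C7-C2, and it joins the two ends of the chain into a six-membered carbocycle. C4-C2, C6-C1 and C7-C8 each drop to a single bond. C1-C4 and C8-C6 each rise to a double bond. In the product, C2 is a ring methylene group between C4 and C7, and C7 is a ring carbonyl carbon between C2 and C8.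

Counted from the reactant at its lowest located minimum: electronic energies, gas phase, geometries from B3LYP-D3(BJ)/def2-SVP throughout. -0.2 kcal/mol: by so much this step's barrier moves from M06-2X/def2-TZVP, 10.0 kcal/mol, to ωB97M-V/def2-TZVP, 9.8 kcal/mol. Of its class 115 steps are computed alike: for them that move has a median of -0.7 kcal/mol, and eight of ten lie between -1.1 kcal/mol and -0.4 kcal/mol: this step lies over the upper end of that span. Take the barrier at M06-2X/def2-TZVP of a next step computed alike and add the median of its class; the barrier at ωB97M-V/def2-TZVP should lie within 0.4 kcal/mol of that: eight of ten or more of the counted steps lay inside. With nothing added this step's barriers at M06-2X/def2-TZVP and at ωB97M-V/def2-TZVP lie 0.2 kcal/mol apart; the sum with the median, 9.3 kcal/mol, is 0.5 kcal/mol off, outside the allowance; for this one step adding the median widens the miss. The 115 steps counted include this step.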